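Notes on one step, for later use. What the forecaster could see: the drawn structures, the bonds that change, the level and the medium. What it could not see: any number from the calculation.

Drawn out, the step is `C1CO[B:5]([CH2:4][CH:3]=[CH2:6])O1.FC(F)C[CH:8]=[O:2]>>FC(F)C[C@H:8]([CH2:6][CH:3]=[CH2:4])[O:2][B:5]1OCCO1`.

As drawn, from left to right, this step is an allylboration of an aldehyde.

Partner A is `[CH2:6]=[CH:3][CH2:4][B:5]1OCCO1`, which bears C3, C4, B5 and C6, and partner B is `[O:2]=[CH:8]CC(F)F`, which bears O2 and C8.

Reading the drawing, partner A has B5 in a five-membered ring with two oxygens, and its third neighbour is C4. From C4 the chain runs on to C3, and C3 is doubly bonded to C6. Partner B has a double bond between C8 and O2, and C8 carries a methylene group that leads to a carbon with two fluorines. C6-C8 forms, B5-O2 forms and C4-B5 breaks. C6-C3 drops to a single bond, C3-C4 rises to a double bond and O2-C8 drops to a single bond. C6 is the open end of the chain and C4 is the boron end, so the chain ends up attached through the opposite terminus.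

The forecaster reasoned that trigonal boron would act as a Lewis acid and would take up the carbonyl oxygen. It reasoned that boron would turn tetrahedral and that the allyl group would then become nucleophilic enough to attack C8. The forecaster thought that the two ring oxygens would donate into the empty orbital on boron and would temper its acidity. It expected this to keep the barrier up. The forecaster reasoned that the difluoro group would pull electron density through the bonds and would make C8 more electrophilic. It expected that effect to lower the barrier relative to a plain aliphatic aldehyde. From these points the forecaster guessed a figure for the barrier above the complex of the two partners. The forecaster reasoned that the boron-oxygen contact would be advanced at the transition state while the carbon-carbon bond would lag. It expected a B5-O2 distance already close to a dative bond and a C6-C8 distance still long. The forecaster weighed those two contacts against each other and concluded that the transition state would sit midway, a central one.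

Now the calculation. The path runs in one stage, and the saddle point carries a single imaginary frequency of 237i cm-1. The six reacting atoms form a ring there, lying roughly as in the chair form of cyclohexane. Which bond carries the motion over the saddle point? C6-C8 makes up 85% of the stretching of the three forming and breaking bonds in the imaginary mode, B5-O2 makes up 9% of the stretching of the three forming and breaking bonds in the imaginary mode, and C4-B5 makes up 6% of the stretching of the three forming and breaking bonds in the imaginary mode.

Energies come next, and the convention for these notes is this: the level is B3LYP-D3(BJ)/def2-TZVP//B3LYP-D3(BJ)/def2-SVP in the gas phase and the energies are given in electronic energy, unless something else is named; a barrier is counted from the complex of the two partners. How high is the climb? It comes out as an 11.8 kcal/mol barrier in electronic energy above the complex of the two partners at B3LYP-D3(BJ)/def2-TZVP//B3LYP-D3(BJ)/def2-SVP in the gas phase.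

The blind forecast of 12.0 kcal/mol for the barrier in electronic energy above the complex of the two partners at B3LYP-D3(BJ)/def2-TZVP//B3LYP-D3(BJ)/def2-SVP in the gas phase lies 0.2 kcal/mol over the calculated value and counts as a hit.

Over the whole path the calculation has a reaction energy of -32.9 kcal/mol in electronic energy between the minima at the two ends of the path at B3LYP-D3(BJ)/def2-TZVP//B3LYP-D3(BJ)/def2-SVP in the gas phase.

What do the changing bonds measure? For the new carbon-carbon bond the optimised structures have C6-C8 measuring 1.54 Å at the product end of the path and C6-C8 measuring 2.31 Å at the transition state.

The forecast of 2.25 Å for C6-C8 is 0.06 Å shorter than the calculated value and counts as a hit.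

For the new boron-oxygen bond the pair is B5-O2 measuring 1.35 Å at the product end of the path and B5-O2 measuring 1.58 Å at the transition state.

The forecast of 1.70 Å for B5-O2 is 0.12 Å longer than the calculated value and counts as a hit.

The breaking bond has C4-B5 measuring 1.57 Å at the reactant end of the path and C4-B5 measuring 1.69 Å at the transition state.

Next, the price of bringing the partners into place. The electronic distortion energy of partner B at B3LYP-D3(BJ)/def2-SVP in the gas phase, 8.3 kcal/mol, is smaller than that of partner A, 30.3 kcal/mol. Against those stands an electronic interaction energy of -40.7 kcal/mol between the two distorted partners at the transition state at B3LYP-D3(BJ)/def2-SVP in the gas phase. Turning to the frontier orbitals, the gap from the HOMO of partner B to the LUMO of partner A at B3LYP-D3(BJ)/def2-SVP, 8.1 eV, is larger than the gap from the HOMO of partner A to the LUMO of partner B at B3LYP-D3(BJ)/def2-SVP, 5.5 eV.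

How far has each bond come? One convention first: the charges are IAO charges and the bond orders are of Wiberg's kind, in the IAO basis, at B3LYP-D3(BJ)/def2-SVP. The bond order of C6-C8 at the transition state, 0.28, is smaller than that of B5-O2, 0.64. The breaking bond stands at a C4-B5 bond order of 0.73 at the transition state. The remaining three bonds of the ring stand at a C3-C4 bond order of 1.17, a C6-C3 bond order of 1.63 and an O2-C8 bond order of 1.46. Between the partners, partner A has taken up 0.10 e of charge at the transition state, and partner B has given up 0.10 e of charge at the transition state. Measured as progress, C6-C8 has covered 28% of the way to its product bond order at the transition state, B5-O2 has covered 55% of the way to its product bond order, and C4-B5 has covered 24% of the way to its product bond order. At the transition state, B5-O2 is further along than C6-C8, and at the transition state, C4-B5 is less advanced than B5-O2. On average the three forming and breaking bonds stand at 36% of their change in bond order at the transition state, and the calculation has a synchronicity of 0.72 at the transition state.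

The blind forecast that the transition state would be central does not hold: this is an early transition state.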